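`C[C:4]1=[C:1](F)[CH2:5][S:9](=O)(=O)[CH2:2]1>>C[C:4]([C:1](F)=[CH2:5])=[CH2:2].O=[S:9]=O`

`C[C:4]1=[C:1](c2c(F)c(F)c(F)c(F)c2F)[CH2:5][S:9](=O)(=O)[CH2:2]1>>C[C:4]([C:1](c1c(F)c(F)c(F)c(F)c1F)=[CH2:5])=[CH2:2].O=[S:9]=O`

The two reactions drawn here belong to one class: read from left to right, each is a cheletropic loss of sulfur dioxide from a 3-sulfolene to a diene.

The single change between the two structures is the group on C1: the fluoro member carries a fluorine atom there, and the pentafluorophenyl member carries a benzene ring, joined through one of its carbons, whose five other ring carbons each bear a fluorine atom. All else in the drawings is common to both. Each reactant is a five-membered ring of four carbons and one sulfur, and the sulfur bears two doubly bonded oxygens. Going round the ring, S9 is joined to the methylene carbon C5, C5 to C1, C1 by a double bond to C4, C4 to the methylene carbon C2, and C2 to S9. C4 bears a methyl group. In both reactions two bonds break, C5-S9 and C2-S9, and no bond is drawn between atoms that were unbonded. In the carbon framework, C5-C1 rises to a double bond, C4-C2 rises to a double bond, and C1-C4 drops to a single bond. C1 holds no bond to S9: it stands next to C5, one of the two carbons that part from sulfur, and its own bonds to C5 and C4 change in order. The products are sulfur dioxide, formed from S9 and its two oxygens, and a diene with methylene ends at C5 and C2, the methyl group on C4 and the varied group on C1.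

Either member's barrier starts from the reactant at its lowest located minimum; a gap is called only where it is larger than 1.0 kcal/mol; the energies in both media rest on the geometries optimised in the gas phase; the numbers compared are electronic energies at B3LYP-D3(BJ)/def2-SVP.

In the gas phase the calculation gives 20.0 kcal/mol for the fluoro member and 22.6 kcal/mol for the pentafluorophenyl member; the gap is 2.6 kcal/mol, and the lower barrier is the fluoro member's.

In a conductor-like polarizable continuum model of toluene one finds a barrier of 20.6 kcal/mol for the fluoro member and of 23.4 kcal/mol for the pentafluorophenyl member: the fluoro member has the lower barrier, by 2.8 kcal/mol.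

The barriers move by +0.6 kcal/mol for the fluoro member and by +0.8 kcal/mol for the pentafluorophenyl member between the gas phase and the conductor-like model of toluene; the gap between the two, counted as the pentafluorophenyl member's barrier less the fluoro member's, changes from +2.6 kcal/mol to +2.8 kcal/mol, by 0.2 kcal/mol.

For the 397 pairs counted in this class, which 293 reactions make up, 0.6 kcal/mol is the median size of a barrier's move and 0.4 kcal/mol that of a gap's; eight of ten gaps move by 0.8 kcal/mol or less; where the gap is called in the gas phase, in 225 pairs, the order holds in the conductor-like model of toluene in 197, turns in none and is too close to call in 28; this pair is among those counted.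

Where a further pair of the class comes in, take the gap in the gas phase as the estimate of the gap in the conductor-like model of toluene, usually to within 0.8 kcal/mol; a barrier by itself moves by 0.6 kcal/mol in the median, more than a gap (0.4 kcal/mol) but less than twice as far; none of these numbers says how accurate the continuum model is.

This pair's own move of the gap, 0.2 kcal/mol, lies within the 0.8 kcal/mol that covers eight cases of ten; the fluoro member has the lower barrier in the gas phase and in the conductor-like model of toluene alike: the order holds.

How often such an estimate holds was counted on some computed cases of the class; for further cases it may hold less often.

With the geometries unchanged, a better level, ωB97M-V/def2-TZVP, gives gas-phase barriers of 33.9 kcal/mol for the fluoro member and 36.9 kcal/mol for the pentafluorophenyl member.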